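`CO[C:2]1=[C:7](COC(C)=O)[CH2:1][S:4](=O)(=O)[CH2:9]1>>CO[C:2]([C:7](COC(C)=O)=[CH2:1])=[CH2:9].O=[S:4]=O`

`CO[C:2]1=[C:7](F)[CH2:1][S:4](=O)(=O)[CH2:9]1>>CO[C:2]([C:7](F)=[CH2:1])=[CH2:9].O=[S:4]=O`

As drawn, from left to right, either reaction is a cheletropic loss of sulfur dioxide from a 3-sulfolene to a diene.

Same in the acetoxymethyl member and the fluoro member: the reactant is a five-membered ring of four carbons and one sulfur, and the sulfur bears two oxygens. S4 is bonded to the methylene carbons C1 and C9, and the ring closes through C7 and C2, which share its double bond. C2 bears a methoxy group in both. As drawn, C1-S4 and C9-S4 break, and S4 leaves with its two oxygens. No new bond forms between atoms that were apart. The four ring carbons stay linked in a chain: C1-C7 rises to a double bond, C2-C9 rises to a double bond, and C7-C2 drops to a single bond. The one change is the group on C7. The acetoxymethyl member has a methylene there, tied through oxygen to an acetyl group; the fluoro member has a fluorine atom. This group stands on an atom whose bonds to C1 and C2 both change order, and C7 is next to C1, an atom that loses its bond to S4. The products are sulfur dioxide and an open-chain diene with C1 and C9 as its methylene ends.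

All barriers here are electronic energies in the gas phase; no structure is optimised anew for either level: the geometries are those of B3LYP-D3(BJ)/def2-SVP; gaps of 1.0 kcal/mol or less are left uncalled; both members' barriers are counted from the reactant at its lowest located minimum.

For the acetoxymethyl member the barrier at B3LYP-D3(BJ)/def2-SVP is 15.0 kcal/mol, for the fluoro member it is 19.5 kcal/mol; the gap is 4.5 kcal/mol, and the lower barrier is the acetoxymethyl member's.

The acetoxymethyl member's barrier stands at 29.6 kcal/mol and the fluoro member's at 32.4 kcal/mol at ωB97M-V/def2-TZVP; the gap is 2.8 kcal/mol, and the lower barrier is the acetoxymethyl member's.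

Set against B3LYP-D3(BJ)/def2-SVP, ωB97M-V/def2-TZVP moves the acetoxymethyl member's barrier by +14.6 kcal/mol and the fluoro member's by +12.9 kcal/mol: the gap (the fluoro member's barrier less the acetoxymethyl member's) goes from +4.5 kcal/mol to +2.8 kcal/mol and so moves by 1.7 kcal/mol.

Over 397 counted pairs, made of 293 reactions of this class, a single barrier moves by a median of 13.9 kcal/mol, the gap of a pair by a median of 0.6 kcal/mol, signs left aside; eight of ten gaps stay within 1.1 kcal/mol; counted over the 225 pairs whose gap is called at B3LYP-D3(BJ)/def2-SVP: the same order at ωB97M-V/def2-TZVP in 188, the other order in none, too close to call in 37; the count takes in this pair too.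

When a further pair of the class is taken up, the gap at ωB97M-V/def2-TZVP is usually found within 1.1 kcal/mol of the gap at B3LYP-D3(BJ)/def2-SVP; a barrier by itself moves by 13.9 kcal/mol in the median, at least twice as far as a gap (0.6 kcal/mol); what is counted is what the change of level does to a pair's gap, not the error of either level.

With 1.7 kcal/mol, the move of this pair's gap lies beyond the allowance of 1.1 kcal/mol; and the order stands: the lower barrier is the acetoxymethyl member's at B3LYP-D3(BJ)/def2-SVP and at ωB97M-V/def2-TZVP.

How often such an estimate holds was counted on some computed cases of the class; for further cases it may hold less often.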